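The cyano member, `C[C:5](=[S:6])[O:4][c:7]1cccc(C#N)c1>>C[C:5]([S:6][c:7]1cccc(C#N)c1)=[O:4]`, and the tert-butyl member, `CC(C)(C)c1ccc[c:7]([O:4][C:5](C)=[S:6])c1>>CC(C)(C)c1ccc[c:7]([S:6][C:5](C)=[O:4])c1`.

Each of the two reactions drawn here, read from left to right, is a 1,3 shift of an aryl group from oxygen to sulfur in O-aryl thiono compounds.

Same in both: a methyl group on C5, C5 double-bonded to S6 and single-bonded to O4, and O4 joined to C7 of a benzene ring. Each molecule is a thionoacetate of a substituted phenol, and the reacting atoms are O4, C5, S6 and C7. The bond changes can be told once for both members. C7-S6 forms and C7-O4 breaks. O4-C5 rises to a double bond and C5-S6 drops to a single bond. C5 stays bonded to O4, S6 and its methyl group.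

The one group that differs is the ring substituent: a cyano group in the cyano member, a tert-butyl group in the tert-butyl member. It sits meta to C7, with one ring carbon between C7 and the ring carbon that carries it. The group stands on no atom whose bonds change, and on no neighbour of one. Each product is a thioester, an isomer of its reactant, with S6 linking C5 to the ring at C7 and O4 as the carbonyl oxygen on C5.

Each structure is the one optimised in the gas phase, with the solvent model added by a single-point calculation; the numbers compared are electronic energies at B3LYP-D3(BJ)/def2-SVP; a gap is called only where it is larger than 1.0 kcal/mol; for either member a barrier is the height above the reactant at its lowest located minimum.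

In the gas phase one finds a barrier of 40.8 kcal/mol for the cyano member and of 42.2 kcal/mol for the tert-butyl member, a gap of 1.4 kcal/mol with the cyano member as the lower.

In a conductor-like polarizable continuum model of acetonitrile the calculation gives 40.8 kcal/mol for the cyano member and 42.3 kcal/mol for the tert-butyl member; the gap is 1.5 kcal/mol, and the lower barrier is the cyano member's.

The barriers move by 0.0 kcal/mol for the cyano member and by +0.1 kcal/mol for the tert-butyl member between the gas phase and the conductor-like model of acetonitrile; the gap between the two, counted as the tert-butyl member's barrier less the cyano member's, changes from +1.4 kcal/mol to +1.5 kcal/mol, by 0.1 kcal/mol.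

For the 177 pairs counted in this class, which 162 reactions make up, 0.3 kcal/mol is the median size of a barrier's move and 0.2 kcal/mol that of a gap's; eight of ten gaps move by 0.6 kcal/mol or less; of the 48 pairs whose gap is called in the gas phase, the order in the conductor-like model of acetonitrile is the same in 37, the reverse in none and too close to call in 11; this pair is among those counted.

With a further pair of the class in view, what the gap is in the gas phase serves as the estimate in the conductor-like model of acetonitrile, and eight of ten stay within 0.6 kcal/mol of that; against a gap's 0.2 kcal/mol, a barrier's own median move is 0.3 kcal/mol: more, but not twice as much; what is counted is what the change of medium does to a pair's gap, not the error of the continuum model.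

Here the gap moves by 0.1 kcal/mol, which is within the allowance of 0.6 kcal/mol; the cyano member has the lower barrier in the gas phase and in the conductor-like model of acetonitrile alike: the order holds.

How often such an estimate holds was counted on some computed cases of the class; for further cases it may hold less often.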